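At the reactant end of the path, before any bond has started to change, the step stands as `Br[C@@H:1]1[CH:8]=[CH:7][CH2:2]1>>Br/[CH:1]=[CH:8]/[CH:7]=[CH2:2]`. The step drawn here, read from left to right, is an electrocyclic ring opening of a cyclobutene.

The reactant `Br[C@@H:1]1[CH:8]=[CH:7][CH2:2]1` is a neutral molecule of four carbons, five hydrogens and one bromine, and its ring has four atoms, all of them carbon. Going round that ring from the carbon that holds the bromine, C1 is bonded to C8, C8 is doubly bonded to C7, C7 is bonded to C2, and C2 is bonded back to C1. C1 carries the bromine atom and one hydrogen. C1 is a stereocentre, with four different neighbours: bromine, hydrogen, C8 and C2. C8 and C7, the two alkene carbons, carry one hydrogen each and no other group. C2 is a methylene carbon with two hydrogens. The bromine is the single substituent of the molecule: it stands on C1, and the neighbours of that carbon are the alkene carbon C8 and the methylene carbon C2.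

The product `Br/[CH:1]=[CH:8]/[CH:7]=[CH2:2]` is an open chain of the same four carbons, in the order C1, C8, C7, C2. Nothing enters and nothing leaves, and the atom count stays as it was. One bond breaks: C1-C2, the ring bond between the carbon with the bromine and the methylene carbon. No bond forms between atoms that were unbonded in the reactant. The other three bonds of the ring change their drawn order. C1-C8 rises to a double bond. C7-C2 rises to a double bond. C8-C7 drops to a single bond. The chain is a diene, and C8-C7 is the link between its two double bonds. C1 now stands at one end of the chain, still with its bromine and its hydrogen, and has three neighbours, which ends its status as a stereocentre. C2 stands at the other end as an unsubstituted methylene end. The drawn product has the bromine and C7 on opposite sides of the double bond between C1 and C8.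

At B3LYP-D3(BJ)/def2-SVP in the gas phase: electronic energies, counted from the minimum at the reactant end of the path; a bond's progress is the share made of its change in Wiberg bond order between the path's two ends. 31.1 kcal/mol is the barrier, -7.2 kcal/mol the reaction energy. The saddle point in numbers: C1-C2 2.13 Å (bond order 0.58). The breaking bond has come 46% of its way at the saddle point; the 210 steps of its class computed alike show a median of 45%, eight of ten between 41% and 49%: this step lies inside that span. These steps split at their median reaction energy, -9.5 kcal/mol: the more downhill half has its saddle points at a median of 46%, the other half at 43%: 3 points apart, the more downhill half the further along, but step by step no tie bears it out (a correlation of +0.08 between reaction energy and progress): in this class the two halves do not part clearly; this step is of the less downhill half. Three classes, computed alike and ordered by their median reaction energies, each with that median and, behind it, the median of how far the bonds have come at its saddle points: a 1,3-dipolar cycloaddition of a sulfine (a thiocarbonyl oxide) to an alkyne, 405 steps: -57.5 kcal/mol, 30%; a 1,3-dipolar cycloaddition of a sulfine (a thiocarbonyl oxide) to an alkene, 299 steps: -30.6 kcal/mol, 37%; this step's class, 210 steps: -9.5 kcal/mol, 45%. In this step's class the bonds have come within 4 points of the class's median in eight of ten or more of the steps: so much to allow for on a next step of the class. At the more reliable ωB97M-V/def2-TZVP the median reaction energy for the 1,3-dipolar cycloaddition of a sulfine to an alkyne would be about -50 kcal/mol in place of -57.5 kcal/mol. At ωB97M-V/def2-TZVP the median reaction energy for the 1,3-dipolar cycloaddition of a sulfine to an alkene would be about -27 kcal/mol in place of -30.6 kcal/mol.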